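Bonds to make and break, read off `c1coc([C:4](COC/[CH:1]=[CH:5]/[CH:2]=[CH2:9])=[CH2:3])n1>>c1coc([C@@:4]23COC[C@@H:1]2[CH:5]=[CH:2][CH2:9][CH2:3]3)n1`: C9-C3 and C1-C4 are the new ones, and the drawing loses no connection between atoms.

As drawn, from left to right, this step is an intramolecular Diels-Alder reaction.

The left side is a single molecule. C1, C5, C2 and C9 make up its diene, with C9 as a methylene end and C1 carrying one hydrogen and a methylene of the tether. C3 and C4 make up the alkene: C3 is a methylene end, and C4 bears an oxazole ring, attached through the ring carbon between nitrogen and oxygen, along with the other methylene of the tether. That tether is an ether, two methylene groups with one oxygen between them, linking C4 to C1.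

The right side is a bicyclic molecule. C5-C1 drops to a single bond. C9-C2 drops to a single bond. C3-C4 drops to a single bond. C2-C5 rises to a double bond, the one double bond outside the oxazole ring. The new six-membered ring runs through C1, C5, C2, C9, C3 and C4. The tether closes a five-membered ring with the oxygen in it, fused to the six-membered ring at C1-C4. C4 now carries the oxazole ring, C1, C3 and a tether methylene, and no hydrogen.

Both levels are run on one set of geometries, from B3LYP-D3(BJ)/def2-SVP; a reaction energy is the difference between the reactant and the product, each at its lowest located minimum; the comparison is of electronic energies in the gas phase.

This step's reaction energy is -33.9 kcal/mol at M06-2X/def2-TZVP and -38.0 kcal/mol at ωB97M-V/def2-TZVP: the reaction energy shifts by -4.1 kcal/mol.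

Over 360 counted steps of this class, the same change of level shifts the reaction energy by -3.2 kcal/mol in the median, by -4.0 kcal/mol to -2.5 kcal/mol in eight of ten; this step is among those counted and lies under that span.

On a further step of the class, take 3.2 kcal/mol off the value at M06-2X/def2-TZVP, and the result estimates that step's reaction energy at ωB97M-V/def2-TZVP, usually to within 0.8 kcal/mol, that span's farthest reach from its median; what the margin covers is the shift's spread among the counted steps, not the error of either level.

Worked on this step, -33.9 kcal/mol less 3.2 kcal/mol makes -37.1 kcal/mol; at ωB97M-V/def2-TZVP the calculation gives -38.0 kcal/mol; the difference, 0.9 kcal/mol, is outside the margin.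

How often such an estimate holds was counted on some computed cases of the class; for further cases it may hold less often.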